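Bonds to make and bonds to break, named by atom label, come straight off the drawn reaction: `COC(=O)[N-:2][N+:3](C)=[CH2:8].C[Se][CH:1]=[CH2:6]>>COC(=O)[N:2]1[N:3](C)[CH2:8][CH2:6][C@H:1]1[Se]C`. The step drawn here, read from left to right, is a 1,3-dipolar cycloaddition of an azomethine imine to an alkene.

Two bonds have to be made. C8-C6 forms between the carbon end of the azomethine imine and the unsubstituted end of the alkene. N2-C1 forms between the negatively charged nitrogen and the alkene carbon that carries selenium. Nothing has to come apart outright. Two double bonds pay for the new bonds instead: C8-N3 drops to a single bond, and C6-C1 drops to a single bond.

Now the groups at the reacting atoms. The azomethine imine `COC(=O)[N-:2][N+:3](C)=[CH2:8]` offers a chain of three atoms: N2, N3 and C8. N2 carries the formal negative charge and bears a methoxycarbonyl group. N3 carries the formal positive charge and bears a methyl group. C8 is a methylene end, with two hydrogens and no other substituent. The alkene `C[Se][CH:1]=[CH2:6]` is a vinyl group on selenium, and the selenium bears a methyl group in turn. C1 holds the selenium and one hydrogen. C6, joined to C1, is a methylene end with two hydrogens.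

Walk round the product `COC(=O)[N:2]1[N:3](C)[CH2:8][CH2:6][C@H:1]1[Se]C` atom by atom: N2, N3, C8, C6, C1, and back to N2. That makes a five-membered ring with its two nitrogens side by side. N2 keeps its methoxycarbonyl group and N3 keeps its methyl group, and both nitrogens are drawn neutral. C8 and C6 are now two neighbouring methylene groups in the ring. C1 now has nitrogen, selenium, carbon and hydrogen on it, four different substituents, and it is drawn as a single stereocentre. The transition state of this step has the endo shape.

At B3LYP-D3(BJ)/def2-SVP in the gas phase: electronic energies, counted from the complex of the two partners; a bond's progress is the share made of its change in Wiberg bond order between the path's two ends. The barrier comes to 8.3 kcal/mol, the reaction energy to -43.4 kcal/mol. At the saddle point C8-C6 measures 2.20 Å (bond order 0.37) and N2-C1 measures 2.43 Å (bond order 0.22). 29%: so far, on the mean, the two forming bonds have come at the saddle point; over 120 steps of the class, computed alike, the median is 31%, and the middle eight tenths run from 27% to 34%: this step lies inside that span. Halved at the median of their reaction energies, -37.5 kcal/mol, these steps show a median of 31% at the saddle points of the more downhill half and of 32% in the other half: within a point of each other: in this class the two halves do not part; this step is of the more downhill half. Three classes computed alike, in the order of their median reaction energies, each with that median and with the median of how far the bonds have come at its saddle points: this step's class, 120 steps: -37.5 kcal/mol, 31%; a [2+2] cycloaddition of two ketenes to a cyclobutane-1,3-dione, 68 steps: -27.8 kcal/mol, 39%; a loss of dihydrogen from a cyclohexa-1,4-diene to an arene, 45 steps: -3.4 kcal/mol, 47%. Eight of ten or more of the steps of this step's class keep within 4 points of its median; allow for as much on a next step of the class.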